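`C=C/[CH:6]=[CH:3]\[CH:7]=[CH:2]/[CH2:5]F>>C=C[CH2:6]/[CH:3]=[CH:7]\[CH:2]=[CH:5]\F`

`C=C/[CH:6]=[CH:3]\[CH:7]=[CH:2]/[CH2:5]C(F)(F)F>>C=C[CH2:6]/[CH:3]=[CH:7]\[CH:2]=[CH:5]\C(F)(F)F`

The two reactions shown share their class: either one, taken from left to right as drawn, is a [1,5]-sigmatropic hydrogen shift.

The fluoro member and the trifluoromethyl member share one open chain of seven carbon atoms, labelled in the same way in both: a vinyl group on C6, then C3, C7, C2 and C5 in sequence. They also share the same change of bonds. On the left-hand side of each reaction stands a triene with H5 on C5, the saturated end of the chain, which bears a second hydrogen and the group that varies. On the right-hand side stands another triene, with the former H5 on C6, now a methylene carbon between the vinyl group and C3. The H5-C6 bond forms and the H5-C5 bond breaks. C5-C2 and C7-C3 each rise to a double bond; C2-C7 and C3-C6 each drop to a single bond. The one group that is changed is the substituent on C5: a fluorine atom in the fluoro member and a trifluoromethyl group, attached through its carbon, in the trifluoromethyl member. On both sides it stands on C5 itself, an atom whose bonds change. C6 lies four carbon-carbon bonds along the chain from C5.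

Reaction energies are ranked with their signs, the more negative being the lower, and not ranked at 1.0 kcal/mol or less apart; both reaction energies are defined alike: the difference between the reactant and the product, each at its lowest located minimum, with the left-hand side subtracted; only the kind of energy changes; level and medium stay B3LYP-D3(BJ)/def2-SVP and the gas phase; reactants and products keep the structures optimised at B3LYP-D3(BJ)/def2-SVP, where their harmonic frequencies are computed as well; zero-point correction means adding, for each molecule, the energy that its harmonic vibrations keep at absolute zero. In electronic energy, 3.5 kcal/mol is computed as the reaction energy of the fluoro member, 7.8 kcal/mol as that of the trifluoromethyl member: the fluoro member is lower in reaction energy by 4.3 kcal/mol. For the reaction energy in the zero-point-corrected energy the calculation returns 3.1 kcal/mol for the fluoro member and 7.3 kcal/mol for the trifluoromethyl member: the fluoro member is lower in reaction energy by 4.2 kcal/mol. The difference, the trifluoromethyl member's reaction energy less the fluoro member's, is itself a reaction energy: that of a formal exchange, the trifluoromethyl member's reaction run forwards and the fluoro member's run backwards. As the kind of energy changes, the fluoro member's reaction energy shifts by -0.4 kcal/mol, the trifluoromethyl member's by -0.5 kcal/mol: the difference goes from +4.3 kcal/mol to +4.2 kcal/mol, a change of 0.1 kcal/mol. In this class, where 146 pairs of 105 reactions are counted, by size, reaction energies shift by 0.2 kcal/mol in the median and differences change by 0.1 kcal/mol; eight in ten differences change by no more than 0.2 kcal/mol; of 81 pairs with a lower member in electronic energy, that member is still the lower in the zero-point-corrected energy in 74, the other one in none, and the call is too close in 7; that count includes this pair. In the case of one more pair from this class, take the difference in the zero-point-corrected energy to be its value in electronic energy: within 0.2 kcal/mol of that value eight times out of ten; in 74 of the 81 ranked pairs the lower member stays the same; the 0.1 kcal/mol of a difference compares with 0.2 kcal/mol for a reaction energy on its own: at least double; whether the harmonic treatment is right in itself, these counts do not say. This pair: a change of 0.1 kcal/mol in the difference, within the 0.2 kcal/mol that covers eight pairs in ten; the fluoro member stays the lower member, in electronic energy and in the zero-point-corrected energy.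

How often such an estimate holds was counted on some computed cases of the class; for further cases it may hold less often.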